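`O=c1o[cH:1][cH:7][cH:9][c:5]1F.c1coc([C:6]#[CH:2])c1>>O=C1O[C@H:1]2[CH:7]=[CH:9][C@:5]1(F)[CH:2]=[C:6]2c1ccco1`

`O=c1o[cH:1][cH:7][cH:9][c:5]1C(F)(F)F.c1coc([C:6]#[CH:2])c1>>O=C1O[C@@H:1]2[CH:7]=[CH:9][C@@:5]1(C(F)(F)F)[CH:2]=[C:6]2c1ccco1`

Each of the two reactions drawn here, read from left to right, is a Diels-Alder reaction of a 2-pyrone with an alkyne.

In both reactions the alkyne is the same: a furan ring carrying, on the carbon next to its oxygen, an ethynyl unit whose inner carbon is C6 and whose terminal carbon, C2, bears hydrogen. Both pyrones share one six-membered ring, made of a ring oxygen, a lactone carbonyl carbon and four other carbons. Counted round from the ring oxygen, these four are C1, C7, C9 and C5, and C5 is bonded to the carbonyl carbon, so the diene runs from C1 to C5. Two bonds form: C5-C2 and C1-C6. C5-C9 drops to a single bond, as does C7-C1, while C9-C7 rises to a double bond. C2-C6, a triple bond in the alkyne, is a double bond in the product. No bond breaks. The one group that is changed stands on C5: a fluorine atom in the fluoro member, and a trifluoromethyl group, attached through its carbon, in the trifluoromethyl member. It therefore sits directly on a reacting atom, whereas C1 at the far end of the diene bears hydrogen. Each product is a bicyclic lactone with bridgeheads C1 and C5, joined by three bridges: the ring oxygen with the carbonyl carbon, C9-C7, and C2-C6, with the furan ring on C6.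

At 1.0 kcal/mol or less a gap counts as too close to call; a barrier means, for both members, the height above the separated molecules; every barrier below is an electronic energy in the gas phase; the geometries come from B3LYP-D3(BJ)/def2-SVP for both levels.

The fluoro member comes to a barrier of 20.0 kcal/mol at M06-2X/def2-TZVP, the trifluoromethyl member to one of 21.2 kcal/mol; between the two lies a gap of 1.2 kcal/mol, the fluoro member being the lower.

The fluoro member's barrier stands at 19.6 kcal/mol and the trifluoromethyl member's at 20.8 kcal/mol at ωB97M-V/def2-TZVP, a gap of 1.2 kcal/mol with the fluoro member as the lower.

Set against M06-2X/def2-TZVP, ωB97M-V/def2-TZVP moves the fluoro member's barrier by -0.4 kcal/mol and the trifluoromethyl member's by -0.4 kcal/mol: taken as the trifluoromethyl member's barrier less the fluoro member's, the gap is +1.2 kcal/mol before the change and after, no move to the tenth.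

Across 533 counted pairs of 315 reactions in this class, the same change of level moves a barrier by 0.5 kcal/mol in the median and a pair's gap by 0.3 kcal/mol, sizes without sign; eight of ten gaps move by 0.6 kcal/mol or less; of the 319 pairs whose gap is called at M06-2X/def2-TZVP, the order is kept at ωB97M-V/def2-TZVP by 273, turned round by none and too close to call for 46; the count holds this pair too.

Where a further pair of the class comes in, the estimate of the gap at ωB97M-V/def2-TZVP is the gap at M06-2X/def2-TZVP, to within 0.6 kcal/mol in eight cases of ten; a single barrier moves further, though by less than twice as much: 0.5 kcal/mol in the median against 0.3 kcal/mol; these numbers are on the change of level alone, not on how true either level is.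

The gap of this pair moves by 0.0 kcal/mol, which lies within the 0.6 kcal/mol of eight in ten; the order of the two holds, with the fluoro member the lower at M06-2X/def2-TZVP as at ωB97M-V/def2-TZVP.

How often such an estimate holds was counted on some computed cases of the class; for further cases it may hold less often.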